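A: Two groups sit on the five-membered ring of the reactant in `O=[N+]([O-])c1ccc(-[n:5]2[n:4][n:1][c:7](C(F)(F)F)[n:2]2)cc1>>O=[N+]([O-])c1ccc([N-:5][N+:2]#[C:7]C(F)(F)F)cc1.[N:4]#[N:1]`: the nitrophenyl group on N5 and the trifluoromethyl group on C7.

B: Which atoms make up that ring, and how are they linked?

A: Going round from N5, the ring runs through N4, N1, C7 and N2, and N2 closes back onto N5. That makes four nitrogens and one carbon, a tetrazole ring. C7 is the only ring atom that is carbon, and N5 is the only ring nitrogen with a substituent.

B: And the nitro group?

A: It stands para to N5 on the six-membered carbon ring. That ring, the nitro group and the trifluoromethyl group carry no labelled atom, and each appears unchanged on the product side.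

B: What stands on the right of the arrow?

A: Two fragments. N4 and N1 have left as dinitrogen. The other fragment is an open chain: the nitrophenyl group on N5, which bears a formal negative charge, then N2, which bears a formal positive charge, then C7 with its trifluoromethyl group.

B: So which ring bonds have to break?

A: C7-N1 breaks and N5-N4 breaks. These two bonds flank the pair N4 and N1, and cutting both releases that pair from the ring.

B: And the atoms left behind?

A: N5 and N2 remain bonded to each other in the chain. C7-N2 is drawn as a triple bond there, and N4-N1 is drawn as the triple bond of dinitrogen.

B: Do both breaks belong to a single step?

A: Yes, both belong to this one step, with one saddle point between the ring and the two fragments.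

B: How high is that saddle point?

A: Each number in a solvent rests on single points at the gas-phase geometries, in electronic energy at B3LYP-D3(BJ)/def2-SVP, and is set against the gas phase; the barrier is counted from the minimum at the reactant end of the path; up to 0.5 kcal/mol counts as about the same. The calculation assigns this step a barrier of 38.1 kcal/mol in the gas phase.

B: In acetonitrile the conductor-like model raises the barrier by 2.1 kcal/mol and SMD raises it by 3.4 kcal/mol.

A: In toluene the conductor-like model raises the barrier by 1.2 kcal/mol and SMD raises it by 2.0 kcal/mol.

B: Of the two solvents in the conductor-like model, acetonitrile gives the higher barrier, by 0.9 kcal/mol.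

A: The charges are IAO charges. The labelled atoms are the five ring atoms N5, N4, N1, C7 and N2 as drawn: C7-N1 and N5-N4 break, and C7-N2 and N4-N1 are triple bonds in the products. Signs aside, the labelled atoms bear 0.50 e less charge at the transition state than at the reactant end of the path. Take 100 steps computed alike whose labelled atoms bear over 0.10 e less charge, signs aside, at the transition state: acetonitrile in the conductor-like model lowers the barrier in 31 of them, leaves it about the same in 35 and raises it in 34; this step is among the 34 with the higher barrier; in SMD acetonitrile raises this step's barrier.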